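A: Bonds first: `c1ccc(CCC[C:3](c2nc3ncccc3o2)=[O:6])cc1.[RuH:5]<-1<-2<-3<-4<-56(<-[NH2:4]CC[N]6S(C)(=O)=O)<-[cH]6[cH]5[cH]1[cH]2[cH]3[cH]64>>c1ccc(CCC[C@@H:3](c2nc3ncccc3o2)[OH:6])cc1.[Ru:5]1<-2<-3<-4<-5<-6(<-[cH]7[cH]6[cH]5[cH]4[cH]3[cH]27)[NH:4]CC[N]1S(=O)(=O)C`. As drawn, C3-H5 and O6-H4 form while Ru5-H5 and N4-H4 break.

B: What happens here is a transfer of two hydrogens, one from ruthenium and one from nitrogen, to a carbonyl group.

A: On the giving side, H5 sits on Ru5 and H4 sits on N4, and N4 is bonded to Ru5. On the receiving side stands the ketone C3-O6.

B: The neural network potential OrbMol v2 yielded structures and energies.

A: What sits on the metal?

B: At the start Ru5 bears benzene and a mesylated ethylenediamine. An arrow marks a ligand atom that lends electrons to the metal, and neighbouring carbons with arrows are held side-on as one unit.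

A: And on the ketone? C3 carries a chain ending in a phenyl group, and it also carries an oxazole ring fused to a pyridine ring. The bond from C3 goes to the oxazole carbon between that ring's oxygen and nitrogen.

B: The product side is readable too. C3 now holds the former H5 and O6 holds the former H4, which makes a secondary alcohol with one drawn handedness at C3. Ru5 keeps its ring ligand and its chelate, and N4 keeps one hydrogen.

A: The drawing leaves some questions open. Do the partners stay in contact, and how do they lie against each other?

B: At the start and at the end the two drawn molecules lie together as one complex. In the arrangement computed, the aromatic ring on C3 faces the ring ligand of Ru5. No bond lengths are given for the start and the end, as too few were checked.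

A: How far has each hydrogen gone at the transition state?

B: C3-H5 stands at 1.21 Å at the saddle, and Ru5-H5 is 1.93 Å at the saddle. N4-H4 measures 1.19 Å at the transition state, and at the saddle point O6-H4 stands at 1.31 Å.

A: And the atoms around them?

B: At the saddle point O6-C3 stands at 1.32 Å, and at the saddle point Ru5-N4 reads 2.08 Å. At the transition state the angle Ru5-H5-C3 comes to 139°, and the angle N4-H4-O6 is 164° at the saddle point.

A: Put that into one picture for me.

B: At the saddle point the hydride lies nearer to carbon than to the metal but still bridges both, and the proton is on the move.

A: Does the transfer go in one stage?

B: A stop on the way, at an ion pair in which only the hydride has moved, is not ruled out by this method, and it would mean a second saddle point.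

A: Now the energies. What stands behind them?

B: OrbMol v2 imitates ωB97M-V/def2-TZVPD; a small network trained at this level on like steps corrected its electronic energies.

A: Then take me up the path from the reactant form.

B: Counting starts at the first minimum, in gas-phase electronic energy. The path to the transition state crosses a 13.9 kcal/mol barrier. The barrier is counted from a single conformer and arrangement of the partners, and a lower one may exist.

A: Where does the product form lie?

B: End minus start comes to -0.8 kcal/mol, and the two count as level. Zero-point energy is missing from the electronic energies, while a hydrogen moves in this step.

A: And the rest of the cycle?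

B: Just this step of the cycle was calculated.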